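Which bonds form and which break? I take `C/[CH:2]=[C:4](\N)[N:10]=[O:1]>>C[CH:2]1[O:1][N:10]=[C:4]1N` as the first reaction and `C=C/[N:8]=[NH+:5]\[CH2-:12].[O+]#[C:13][O-:9]>>C=C[N:8]1[O:9][C:13](=O)[CH2:12][NH:5]1` as the second reaction. One bond forms in the first reaction. It is C2-O1. Nothing breaks there: every pair of atoms joined in the reactant is still joined in the product. Two bonds form in the second reaction. They are C12-C13 and N8-O9. Nothing breaks there either. I commit to that skeleton and fill it in.

The first reaction starts from one open-chain molecule. I walk along it. A methyl group stands on C2. C2 also bears one hydrogen. C2 has a double bond to C4. C4 bears an amino group and is joined to N10. N10 has a double bond to O1, and those two atoms make a nitroso group. So the chain has two double bonds with a single bond between them. C2 and O1 are the two ends of the reacting stretch, and they join. C4-C2 drops to a single bond. C4-N10 rises to a double bond. N10-O1 drops to a single bond. The product is a ring of four atoms: C2, O1, N10 and C4, in that order around the ring. Two double bonds go in and one comes out, the one between C4 and N10. The amino group stays on C4. The methyl group stays on C2. C2 now has four single bonds, one of them to O1. O1 has one neighbour at the start and two at the end. At the transition state the reacting atoms form a ring of four atoms. What is new in the product is the ring and its carbon-oxygen bond.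

Now the second reaction. Two molecules go in here, and I take them one at a time. The nitrogen partner is a short chain. A vinyl group stands on N8. N8 has a double bond to N5. N5 bears one hydrogen and a positive charge. N5 is joined to C12, a methylene end with a negative charge. The other partner has one carbon, C13, and two oxygens. O9 is joined to C13 by a single bond and bears a negative charge. The unlabelled oxygen has a triple bond to C13 and a positive charge. Each partner is neutral overall, with its charges drawn on separate atoms. C12 joins C13. N8 joins O9. The product is a ring of five atoms: N8, O9, C13, C12 and N5, in that order around the ring. The vinyl group stays on N8. The hydrogen stays on N5. C12 ends as a ring methylene between N5 and C13. The unlabelled oxygen ends as a carbonyl oxygen on C13, with a double bond. C12-N5 and C13-O9 are drawn as single bonds on both sides. The nitrogen-nitrogen bond is drawn double at the start and single at the end. The product has no drawn charges left.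

I set the two side by side. Each reaction ends as one molecule with one ring. The first ring has four atoms: two carbons, one nitrogen, one oxygen. The second ring has five atoms: two carbons, two nitrogens, one oxygen. Both rings contain a nitrogen joined to an oxygen by a single bond. In the first reaction that nitrogen and that oxygen are neighbours from the start. In the second reaction they come from separate molecules. The first ring has a double bond inside it. The second ring has its double bond outside, on the carbonyl carbon. The first reactant carries no drawn charges, and both partners of the second reaction do. The groups differ too: methyl and amino on one ring, vinyl and carbonyl oxygen on the other.

Now I count what goes in and look at the atoms in the changing bonds, and two molecules go into the second reaction, one into the first reaction; in neither is a hydrogen among the atoms whose bonds form or break.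

The level is ωB97M-V/def2-TZVP on geometries from B3LYP-D3(BJ)/def2-SVP in the gas phase throughout; the first reaction's barriers are counted from the minimum at the reactant end of the path, the second's from the separated molecules. A frequency calculation at B3LYP-D3(BJ)/def2-SVP gives the zero-point and thermal terms; the temperature is 298.15 K. From electronic energy to free energy, the first reaction's barrier in kcal/mol reads 31.8 (electronic energy), 31.3 (zero-point energy added), 30.8 (enthalpy), 32.0 (free energy, harmonic, 1 atm), 32.0 (free energy, low modes after Grimme, 1 M). The second reaction's barrier in kcal/mol: electronic energy 25.9; with zero-point energy 28.0; enthalpy 26.7; free energy (harmonic, 1 atm) 39.0; free energy (low modes after Grimme, 1 M) 37.2. At 298.15 K a move of the standard state from 1 atm to 1 M takes 1.9 kcal/mol (RT ln 24.46) off a free-energy barrier where two molecules become one saddle point, as in the second reaction; where one species goes in, as in the first reaction, it changes nothing. The low modes' treatment after Grimme moves the first reaction's barrier by about -0.1 and the second's by about +0.1 kcal/mol in the last step, apart from the standard state.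

In the calculation, for a ring of four atoms made from one molecule and a ring of five atoms made from two, in electronic energy the first reaction's barrier is the higher by 5.9 kcal/mol; in free energy (low modes after Grimme, 1 M) the second reaction's is, by 5.2 kcal/mol: the order has turned round. One new bond within one molecule stands against two new bonds between two molecules. Zero-point energy gives -2.6, the step to enthalpy +0.8, the step to free energy -11.1 and the last step +1.8 kcal/mol to the first reaction's barrier less the second's: in sum -11.1 kcal/mol, from +5.9 kcal/mol in electronic energy to -5.2 kcal/mol in free energy (low modes after Grimme, 1 M); a plus raises the first reaction's barrier against the second's. The largest of the four parts is that of the step to free energy; what the step to free energy gives, the last step takes back in part.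

Back at the drawings, one reactant stands beside two partners: going from enthalpy to free energy (harmonic, 1 atm) moves the second reaction's barrier by +12.3 and the first reaction's by +1.2 kcal/mol: the second reaction's step is the higher by 11.1 kcal/mol. The reactant of the first reaction is one molecule and is still one structure at its saddle point. Of the first reaction's step of +1.2 kcal/mol from enthalpy to free energy (harmonic, 1 atm), translation gives 0.0, rotation 0.0, the vibrations +1.2 kcal/mol. Two molecules go into the second reaction, and C12-C13 and N8-O9 are the bonds that join them into one structure at the saddle point. Of the second reaction's step of +12.3 kcal/mol from enthalpy to free energy (harmonic, 1 atm), translation gives +10.7, rotation +3.0, the vibrations -1.4 kcal/mol. With the one molecule on one side and the pair on the other, of the two steps from enthalpy to free energy, the motion of whole molecules (translation and rotation) gives +13.7 in the second reaction and 0.0 kcal/mol in the first reaction: in the second reaction the vibrations give back a part of what the lost motion costs. My two reactions are a ring closed within one molecule and a ring closed between two: as in 100 of 100 pairs of this kind, the reaction from two molecules has the higher step from enthalpy to free energy. At the saddle point the two partners are one structure: what were free motions of two whole molecules are vibrations of one; that costs entropy, and so free energy at 298.15 K. Each drawing ends in one ring molecule, and the largest single step in size is the same in both reactions, the step from enthalpy to free energy (harmonic, 1 atm): +1.2 kcal/mol in the first, +12.3 kcal/mol in the second.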